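Looking at `CC[S@@:7]([CH2:2][CH3:3])=[N:1]C(=O)c1ccc(Br)cc1>>[CH2:3]=[CH2:2].CC[S:7][NH:1]C(=O)c1ccc(Br)cc1`, the forecaster pictured N1 reaching over to take H3 from C3, with C2-S7 breaking in the same motion. On the left, S7 carries two ethyl groups and a double bond to N1, and N1 carries a carbonyl group joined to a bromine-bearing benzene ring. C2 of one ethyl group is bonded to S7, and C3 next to it bears H3. As drawn, H3-N1 forms, H3-C3 and C2-S7 break, S7-N1 drops to a single bond, and C3-C2 rises to a double bond. The right side holds ethylene, made from C2 and C3, and the sulfenamide `CC[S:7][NH:1]C(=O)c1ccc(Br)cc1`, with the former H3 on N1 and the second ethyl group still on sulfur. The step drawn here, read from left to right, is a syn elimination of a sulfilimine over five centres, the nitrogen taking the beta hydrogen, giving an alkene and a sulfenamide.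

The forecaster reasoned that the carbonyl group on N1 would damp the basicity of that nitrogen and make the hydrogen transfer somewhat harder. It reasoned that N1 would still take a hydrogen readily. The forecaster judged that plain ethylene would give no extra help on the carbon side and that the carbon-sulfur bond would be a normal primary one. The forecaster assumed that the bromine would be too remote to have much effect. The forecaster inferred a figure for the barrier from these points.

The forecaster pictured H3 caught between C3 and N1 at the transition state and inferred a distance for H3-N1 from that picture. It reasoned that sulfur bonds would lengthen considerably before breaking, and that C2-S7 would be stretched well past its normal length. The forecaster reasoned that breaking and forming would both be partly advanced, that neither fragment would yet be recognisable as product and that the transition state would be central.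

Now for the calculation. The setting, unless another is named: enthalpy, ωB97M-V/def2-TZVP//B3LYP-D3(BJ)/def2-SVP, the gas phase, with a barrier measured from the reactant at its lowest located minimum. For the climb to the saddle point, the calculation gives a barrier of 33.1 kcal/mol at ωB97M-V/def2-TZVP//B3LYP-D3(BJ)/def2-SVP in the gas phase, in enthalpy, above the reactant at its lowest located minimum. The blind forecast of 30.0 kcal/mol for the barrier in enthalpy above the reactant at its lowest located minimum at ωB97M-V/def2-TZVP//B3LYP-D3(BJ)/def2-SVP in the gas phase came out 3.1 kcal/mol too low. For the two sides of the drawing, next comes a 4.7 kcal/mol reaction energy at ωB97M-V/def2-TZVP//B3LYP-D3(BJ)/def2-SVP in the gas phase, in enthalpy, between the separate, relaxed molecules of the two sides.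

The geometry starts with the bond between carbon and sulfur, where the optimised structures have C2-S7 at 1.83 Å at the reactant end of the path and C2-S7 at 2.40 Å at the transition state. The forecast of 2.35 Å for C2-S7 came out 0.05 Å too short, which counts as a hit. On the hydrogen's old bond, the path shows H3-C3 at 1.10 Å at the reactant end of the path and H3-C3 at 1.30 Å at the transition state. The hydrogen's new bond to nitrogen appears in the computed path with H3-N1 at 1.02 Å at the product end of the path and H3-N1 at 1.40 Å at the transition state. The forecast of 1.35 Å for H3-N1 came out 0.05 Å too short, which counts as a hit.

How far has each bond come at the saddle point? The charges are IAO charges and the bond orders are of Wiberg's kind, in the IAO basis, at B3LYP-D3(BJ)/def2-SVP. Sulfur carries a charge of 0.85 e on S7 at the reactant end of the path and a charge of 0.51 e on S7 at the transition state. Nitrogen carries a charge of -0.69 e on N1 at the reactant end of the path and a charge of -0.54 e on N1 at the transition state. Of the two bonds that break, the bond order of C2-S7 at the transition state, 0.46, is smaller than that of H3-C3, 0.53. The bond being made shows an H3-N1 bond order of 0.37 at the transition state, and between the two carbons stands a C3-C2 bond order of 1.36. H3-N1 stands at 42% of its change in bond order, and H3-C3 stands at 45% of its change in bond order. C2-S7 stands at 52% of its change in bond order. H3-C3 and H3-N1 are about equally far along at the transition state, and along the path H3-C3 and H3-N1 change together. Along the path the bonds change in one stage, with a synchronicity of 0.94 at the transition state. The three forming and breaking bonds have made 46% of their change in bond order on average at the transition state. As to the look of the saddle point, the blind forecast that the transition state would be central holds: this is a central transition state.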